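In `c1ccc(-[n:1]2[n:7][cH:3][n:4][n:5]2)cc1>>c1ccc([N-:1][N+:7]#[CH:3])cc1.[N:4]#[N:5]` the bonds that have to be made and broken are read off the labels: C3-N4 and N1-N5 break, and no new pair of atoms becomes bonded. As drawn, from left to right, this step is a loss of dinitrogen from a 2-substituted tetrazole to a nitrile imine. The reactant is a five-membered ring of four nitrogen atoms and one carbon atom, in the sequence N1, N7, C3, N4, N5, and it carries no formal charge. N1 bears the phenyl group and C3 bears a hydrogen atom. The two broken bonds divide the ring atoms into two sets, N4 with N5 and N1 with N7 and C3. N4 and N5 end as dinitrogen, where N5-N4 is a triple bond. The other set is an open chain, N1 to N7 to C3, with C3-N7 drawn as a triple bond and the hydrogen atom on the terminal C3. This product carries formal charges: negative on N1, positive on N7. Every barrier is taken from the reactant at its lowest located minimum; barriers are told in electronic energy, at B3LYP-D3(BJ)/def2-SVP; a solvent model enters by single points alone, on the geometries optimised in the gas phase. The barrier of this step is 40.6 kcal/mol in the gas phase, 41.6 kcal/mol in a conductor-like polarizable continuum model of toluene: a change of +1.0 kcal/mol. Taking the 274 counted steps of the class together, the median of the shifts is +1.7 kcal/mol, and +0.6 kcal/mol to +2.0 kcal/mol is the span of eight in ten; this step belongs to those counted and lies within that span. When a further step of the class is taken up, its barrier in the gas phase plus 1.7 kcal/mol stands for the one in the conductor-like model of toluene, plus or minus 1.1 kcal/mol, the span's greatest distance from the median; the margin is as wide as the shift scatters in the class and says nothing of a model's accuracy; more than half of the median shift is margin here (1.1 kcal/mol of 1.7 kcal/mol): the direction carries to a further step, the size much less so. Taking this step as the case, 40.6 kcal/mol plus 1.7 kcal/mol is 42.3 kcal/mol, and the calculation in the conductor-like model of toluene has 41.6 kcal/mol; the gap, 0.7 kcal/mol, lies inside the margin; the barrier in the gas phase, left as it is, lies 1.0 kcal/mol from the value computed in the conductor-like model of toluene.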